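My question is about this step, `C[C:5]1=[C:6](C(F)(F)F)[CH2:4]O[CH2:7]1>>C[c:5]1[c:6](C(F)(F)F)[cH:4]o[cH:7]1.[H][H]`: how far along its path does the saddle point lie, and where does that stand among steps of its kind?

Start with the bonds that have to be made and broken. H4-H7 forms, H4-C4 breaks and C7-H7 breaks. That makes two bonds broken and one new bond, and the new bond joins the two departing hydrogens to each other.

Now look at the molecules that carry those labels. The reactant, `CC1=C(C(F)(F)F)COC1`, is a dihydrofuran: a five-membered ring of four carbons and one oxygen, with one carbon-carbon double bond drawn in it. The products are the furan `Cc1cocc1C(F)(F)F` and dihydrogen, `[H][H]`.

The step drawn here, read from left to right, is a loss of dihydrogen from a five-membered ring (a 1,4-elimination across the ring).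

Let us walk round the ring of the reactant. C7 and C4 are its two methylene carbons, and each of them is bonded to the ring oxygen. C7 gives up H7 and C4 gives up H4, and each keeps its second hydrogen. C5 is bonded to C7 and carries a methyl group. C6 is bonded to C4 and carries a trifluoromethyl group. C5 and C6 are the two carbons of the drawn double bond, and neither bears a hydrogen. Each reacting carbon therefore has the oxygen on one side and a substituted ring carbon on the other: the methyl group sits next to C7, and the trifluoromethyl group sits next to C4.

Next, the ring of the product. Drawn with localised double bonds, the furan has C4-C6 and C5-C7 as its two double bonds, with C6-C5 between them. C6-C5 drops to a single bond. C4-C6 rises to a double bond, and C5-C7 rises to a double bond. The methyl and trifluoromethyl groups stay on their carbons, the ring keeps its five atoms, and the oxygen stays bonded to both C7 and C4.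

What remains is how far H4-H7, H4-C4 and C7-H7 have come at the saddle point.

At B3LYP-D3(BJ)/def2-SVP in the gas phase: electronic energies, counted from the minimum at the reactant end of the path; a bond's progress is the share made of its change in Wiberg bond order between the path's two ends. The barrier comes to 51.8 kcal/mol, the reaction energy to +11.6 kcal/mol. At the saddle point H4-H7 measures 1.05 Å (bond order 0.42), H4-C4 measures 1.50 Å (bond order 0.46) and C7-H7 measures 1.51 Å (bond order 0.45). At the saddle point the three forming and breaking bonds have come 48% of their way on the mean; its class, 189 steps computed alike, has a median of 47%, with eight of ten from 45% to 55%: this step lies inside that span. Cut in two at their median reaction energy, +10.5 kcal/mol, these steps part so: the less uphill half has its saddle points at a median of 45%, the other half at 48%: in this class the bonds have come less far at the saddle points of the less uphill steps; this step is of the more uphill half. Taken class by class, 167 classes computed alike: the classes' saddle points lie at a median of 26% in the third with the most downhill median reaction energies (-107.9 kcal/mol to -35.0 kcal/mol), 39% in the middle third, 51% in the third at the uphill end (-7.8 kcal/mol to +38.4 kcal/mol); this step's class, at +10.5 kcal/mol, belongs to the last third; for related steps textbooks know this direction, the more downhill the earlier the saddle point, as the Hammond postulate. A next step of this step's class has 8 points to allow for around the class's median: eight of ten or more of its steps keep within that; less far the less uphill that next step is.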